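`[H]/N=C\C([O-])=[CH:7]/[NH+:5]=[CH2:9]`

One bond has to be made in this step, C7-C9, and as the structures are drawn none has to be broken. The reactant is `[H]/N=C\C([O-])=[CH:7]/[NH+:5]=[CH2:9]`. In it C7 is doubly bonded to the carbon that bears the negatively charged oxygen, and singly bonded to N5. N5 carries the positive formal charge and a hydrogen, and it holds the terminal methylene carbon C9 by a double bond. The atoms C7, N5 and C9 thus lie in a row, with N5 in the middle. The product is `[H]/N=C\C(=O)[CH:7]1[CH2:9][NH:5]1`. Here C7-C9 closes, and a ring of three atoms stands in the drawn molecule, made of the two carbons and the nitrogen. C9-N5 drops to a single bond, and so does the bond between C7 and the carbon that bears the oxygen. The oxygen becomes a carbonyl oxygen, N5 is neutral, and both formal charges are gone. The imine group at the other end of the chain is drawn alike on both sides of the arrow. At the saddle point the reacting atoms form a ring of three atoms.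

The whole reaction reads `[H]/N=C\C([O-])=[CH:7]/[NH+:5]=[CH2:9]>>[H]/N=C\C(=O)[CH:7]1[CH2:9][NH:5]1`. How high is the barrier for joining the two ends of so short a chain, and how does the product minimum lie against the reactant minimum? An energy needs its convention: barriers are counted from the minimum at the reactant end of the path; unless something else is named they are given in electronic energy, in the gas phase, at B3LYP-D3(BJ)/def2-SVP. For the geometry's own level the result is a barrier in electronic energy above the minimum at the reactant end of the path at B3LYP-D3(BJ)/def2-SVP in the gas phase that comes to 26.5 kcal/mol. The accompanying energy balance is a reaction energy of -6.0 kcal/mol in electronic energy between the minima at the two ends of the path at B3LYP-D3(BJ)/def2-SVP in the gas phase.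

What do other levels give for the same saddle point and the same minima? The nearest by name is the same method with the dispersion term left out, which yields a barrier in electronic energy above the minimum at the reactant end of the path at B3LYP/def2-SVP//B3LYP-D3(BJ)/def2-SVP in the gas phase that comes to 26.8 kcal/mol. On the part of that term, at B3LYP-D3(BJ)/def2-SVP, in electronic energy, the D3(BJ) dispersion term moves the barrier, counted from the minimum at the reactant end of the path, by 0.2 kcal/mol, which counts as about the same. The balance between the end points is then a reaction energy of -6.0 kcal/mol in electronic energy between the minima at the two ends of the path at B3LYP/def2-SVP//B3LYP-D3(BJ)/def2-SVP in the gas phase.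

Next comes a level that differs in both parts of its name, and the single points there yield a barrier in electronic energy above the minimum at the reactant end of the path at M06-2X/def2-TZVP//B3LYP-D3(BJ)/def2-SVP in the gas phase that comes to 23.2 kcal/mol. Against the geometry's own level, in electronic energy in the gas phase, the change from B3LYP-D3(BJ)/def2-SVP to M06-2X/def2-TZVP//B3LYP-D3(BJ)/def2-SVP lowers the barrier, counted from the minimum at the reactant end of the path, by 3.3 kcal/mol. The two minima are separated here by a reaction energy of -16.0 kcal/mol in electronic energy between the minima at the two ends of the path at M06-2X/def2-TZVP//B3LYP-D3(BJ)/def2-SVP in the gas phase.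

The remaining level shares the basis set of the one just named, and its single points show a barrier in electronic energy above the minimum at the reactant end of the path at ωB97M-V/def2-TZVP//B3LYP-D3(BJ)/def2-SVP in the gas phase that comes to 22.0 kcal/mol. For the end points it has a reaction energy of -16.6 kcal/mol in electronic energy between the minima at the two ends of the path at ωB97M-V/def2-TZVP//B3LYP-D3(BJ)/def2-SVP in the gas phase. As for the shift, in electronic energy in the gas phase, the change from B3LYP-D3(BJ)/def2-SVP to ωB97M-V/def2-TZVP//B3LYP-D3(BJ)/def2-SVP lowers the barrier, counted from the minimum at the reactant end of the path, by 4.5 kcal/mol.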